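`CO[C@@H:5]1[C:7](=O)[CH:1]=[C:4]1c1ccco1>>CO/[CH:5]=[C:4](/c1ccco1)[CH:1]=[C:7]=O`

`CO[C@@H:5]1[C:7](=O)[CH:1]=[C:4]1O[Si](C)(C)C>>CO/[CH:5]=[C:4](/O[Si](C)(C)C)[CH:1]=[C:7]=O`

Read from left to right, both reactions drawn here are of one class: each is an electrocyclic ring opening of a cyclobutenone to a vinylketene.

The single change between the two structures is the group on C4. The 2-furyl member carries a furan ring there, joined to C4 through the ring carbon next to the furan oxygen; the trimethylsiloxy member carries an oxygen atom that links C4 to a silicon atom bearing three methyl groups. Each reactant is a four-membered carbon ring with a ketone carbonyl, one ring double bond and a ring carbon that bears a methoxy group and a hydrogen. Around the ring, C7 is the carbonyl carbon, C1 the hydrogen-bearing carbon of the double bond, C4 the other carbon of that double bond, and C5 the methoxy-bearing carbon. In both reactions C7-C5 breaks and no new bond forms between separate atoms. C7-C1 rises to a double bond, C4-C5 rises to a double bond, and C1-C4 drops to a single bond. The varied group stands on C4, which is bonded to C5, one end of the breaking bond, and both ring bonds of C4 change order. Each product is an open chain: a ketene at C7 and C1, joined through C4, with its varied group, to C5, with its methoxy group.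

No lower barrier is named where the two lie within 1.0 kcal/mol; electronic energy and the gas phase apply to every barrier here; the energies at both levels rest on the geometries optimised at B3LYP-D3(BJ)/def2-SVP; both members' barriers are counted from the reactant at its lowest located minimum.

At B3LYP/def2-SVP, the 2-furyl member has a barrier of 34.7 kcal/mol and the trimethylsiloxy member one of 35.8 kcal/mol; between the two lies a gap of 1.1 kcal/mol, the 2-furyl member being the lower.

At B3LYP-D3(BJ)/def2-SVP the barrier is 33.4 kcal/mol for the 2-furyl member and 35.2 kcal/mol for the trimethylsiloxy member; the gap is 1.8 kcal/mol, and the lower barrier is the 2-furyl member's.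

Set against B3LYP/def2-SVP, B3LYP-D3(BJ)/def2-SVP moves the 2-furyl member's barrier by -1.3 kcal/mol and the trimethylsiloxy member's by -0.6 kcal/mol; the trimethylsiloxy member's barrier less the 2-furyl member's makes a gap of +1.1 kcal/mol before the change and of +1.8 kcal/mol after, a move of 0.7 kcal/mol.

Taking the counted pairs of the class together, 350 pairs of 307 reactions, by size, the median move is 0.6 kcal/mol for a barrier and 0.3 kcal/mol for a gap, and eight gaps of ten move by 0.7 kcal/mol or less; among the 221 pairs with a called gap at B3LYP/def2-SVP the order is the same at B3LYP-D3(BJ)/def2-SVP for 211, the other way round for none and too close to call for 10; this pair is one of those counted.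

If a further pair of this class is in question, carry the gap over from B3LYP/def2-SVP to B3LYP-D3(BJ)/def2-SVP unchanged and allow 0.7 kcal/mol, which covers eight cases of ten; a barrier by itself moves by 0.6 kcal/mol in the median, at least twice as far as a gap (0.3 kcal/mol); what is counted is what the change of level does to a pair's gap, not the error of either level.

Here the gap moves by 0.7 kcal/mol, which is within the allowance of 0.7 kcal/mol; the 2-furyl member has the lower barrier at B3LYP/def2-SVP and at B3LYP-D3(BJ)/def2-SVP alike: the order holds.

How often such an estimate holds was counted on some computed cases of the class; for further cases it may hold less often.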